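The bonds to deal with in `COC(=O)[C@]1(CO)C[C@H:7]2[N:1]=[N:8][C@:9]1(C)[N:6]=[N:5]2>>COC(=O)[C@]1(CO)C[CH:7]=[N:1][N:8]=[C:9]1C.[N:5]#[N:6]` are C9-N6 and N5-C7: both break, no bond forms, and N5 and N6 leave as a dinitrogen molecule, with N6-N5 now a triple bond.

What the reactant is: one neutral molecule in which C7 and C9 are joined by three separate links. Going from C7 through N1 and N8 reaches C9, with a double bond between the two nitrogens. Going from C7 through N5 and N6 also reaches C9, again with a double bond between the two nitrogens. The third link is carbon only: a methylene carbon on C7, then a quaternary carbon on C9.

Groups, as drawn: C7 carries a hydrogen. C9 carries a methyl group. The quaternary carbon next to C9 carries a methyl ester group and a hydroxymethyl group, and the methylene carbon next to C7 carries nothing but its hydrogens.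

The organic product is a six-membered ring with two neighbouring nitrogens in it. New in that ring: C7-N1 rises to a double bond, C9-N8 rises to a double bond, and N1-N8 drops to a single bond. C7 now bears its hydrogen and the methylene carbon beside N1, and C9 bears its methyl group and the quaternary carbon beside N8.

We have computed 49 reactions of this reaction's class ourselves and counted them into a card (a summary in numbers, counted over reactions of one class); as drawn, each of them is a retro-Diels-Alder loss of dinitrogen from the bridged adduct of an azine and an alkene or allene; all of them start from the adduct of 3-methyl-1,2,4,5-tetrazine, pyridazine or a 1,2,4-triazine, and a monosubstituted alkene, an (E)-1,2-disubstituted alkene, a 1,1-disubstituted or trisubstituted alkene, or a cyclopropene; each holds 14 to 17 non-hydrogen atoms in all. Energies are electronic energies at ωB97M-V/def2-TZVP//B3LYP-D3(BJ)/def2-SVP in the gas phase; a barrier counts from the minimum at the reactant end of the path. Eight of ten barriers of the card lie between 9.3 kcal/mol and 12.3 kcal/mol; the median is 11.2 kcal/mol. Estimating each member by the median of all the others gives a mean absolute error of 1.3 kcal/mol, and 88% of the members come out within two kcal/mol. Without this reaction in the count the card's median, its estimate, is 10.9 kcal/mol. This reaction's calculated barrier is 12.1 kcal/mol. Against the card's middle eight tenths this barrier lies inside the span. The estimate missed by 1.2 kcal/mol, too low; that is about as large as the card's mean error of 1.3 kcal/mol. The two breaking bonds go by length on the card: the shorter of each reaction with the shorter ones, the longer with the longer; at the saddle point, in eight of ten of the card's reactions the shorter breaking bond (N5-C7 here) measures between 1.77 Å and 1.82 Å; the card's estimate is 1.80 Å, the calculated length 1.78 Å; in eight of ten of the card's reactions the longer breaking bond (C9-N6 here) measures between 1.81 Å and 1.86 Å; the card's estimate is 1.83 Å, the calculated length 1.84 Å.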